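`Cl[C:8]1=[CH:5][C@H:9](c2ccccc2)[N:7]=[N:2][CH2:3]1>>Cl[C:8](/[CH:5]=[CH:9]\c1ccccc1)=[CH2:3].[N:7]#[N:2]`

`O=C[C:8]1=[CH:5][C@H:9](c2ccccc2)[N:7]=[N:2][CH2:3]1>>O=C[C:8](/[CH:5]=[CH:9]\c1ccccc1)=[CH2:3].[N:7]#[N:2]`

As drawn, from left to right, either reaction is a retro-Diels-Alder loss of dinitrogen from a 3,6-dihydropyridazine to a diene.

Same in the chloro member and the formyl member, for later me: a six-membered ring with two adjacent nitrogens joined by a double bond, one carbon-carbon double bond, a methylene and a stereocentre carrying a phenyl ring. Going round it: C3, N2, N7, C9, C5, C8, back to C3. C3 is the methylene carbon. C9 is the stereocentre with the phenyl ring. N2-N7 and C5-C8 are the two double bonds. Two bonds break, C9-N7 and C3-N2, and the ring opens there; no bond forms between atoms that were apart. The rest gets reshuffled: C5-C8 drops to a single bond, C9-C5 rises to a double bond, C8-C3 rises to a double bond, and N2-N7 ends up as the triple bond of dinitrogen. The one change is the group on C8: a chlorine atom in the chloro member, a formyl group, attached through its carbon, in the formyl member. C8 is on neither broken bond. It sits right next to C3, an end of C3-N2, and is itself an end of C5-C8 and C8-C3. Products of each: dinitrogen plus an open-chain diene, with C3 as a terminal methylene on C8 and the phenyl ring on C9, drawn cis to C8.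

Every barrier below is an electronic energy in the gas phase; one set of geometries, from B3LYP-D3(BJ)/def2-SVP, serves both levels; the zero of both barriers is the reactant at its lowest located minimum; no lower barrier is named where the two lie within 1.0 kcal/mol.

The chloro member's barrier stands at 10.1 kcal/mol and the formyl member's at 7.7 kcal/mol at B3LYP/def2-SVP; the formyl member's is the lower by 2.4 kcal/mol.

At B3LYP-D3(BJ)/def2-SVP one finds a barrier of 9.5 kcal/mol for the chloro member and of 7.0 kcal/mol for the formyl member; between the two lies a gap of 2.5 kcal/mol, the formyl member being the lower.

Going from B3LYP/def2-SVP to B3LYP-D3(BJ)/def2-SVP, the barrier of the chloro member moves by -0.6 kcal/mol, that of the formyl member by -0.7 kcal/mol; the gap, the formyl member's barrier less the chloro member's, goes from -2.4 kcal/mol to -2.5 kcal/mol: a move of 0.1 kcal/mol.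

With 315 pairs of 253 reactions of this class counted, the same change of level moves a barrier by 0.4 kcal/mol in the median and a pair's gap by 0.3 kcal/mol, sizes without sign; eight of ten gaps move by 0.8 kcal/mol or less; where the gap is called at B3LYP/def2-SVP, in 159 pairs, the order holds at B3LYP-D3(BJ)/def2-SVP in 128, turns in 1 and is too close to call in 30; this pair is among those counted.

When a further pair of the class is taken up, the gap at B3LYP-D3(BJ)/def2-SVP is usually found within 0.8 kcal/mol of the gap at B3LYP/def2-SVP; a single barrier moves further, though by less than twice as much: 0.4 kcal/mol in the median against 0.3 kcal/mol; the 0.8 kcal/mol comes from the spread of the gaps' moves and says nothing of the error of either level.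

This pair's gap moves by 0.1 kcal/mol, within the allowance of 0.8 kcal/mol; the formyl member has the lower barrier at B3LYP/def2-SVP and at B3LYP-D3(BJ)/def2-SVP alike: the order holds.

How often such an estimate holds was counted on some computed cases of the class; for further cases it may hold less often.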